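We put the step on the board: `FC(F)(F)[C:2]([CH:8]=[CH2:6])=[CH2:5].O=C1C=CC(=O)[CH:1]=[C:4]1F>>O=C1C=CC(=O)[C@H:1]2[CH2:5][C:2](C(F)(F)F)=[CH:8][CH2:6][C@@:4]12F`. In the open-chain molecule the trifluoromethyl group sits on C2, right beside the methylene end C5, while C8 carries a hydrogen and stands beside the other methylene end, C6. In the ring molecule C4 bears the fluorine and C1 bears a hydrogen, and each of these two carbons is bonded to a carbonyl carbon.

Now we connect the ends. C6-C4 forms and C5-C1 forms, so a new ring of six atoms closes onto the existing ring. In the drawing, C2-C5 and C6-C8 drop to single bonds, C8-C2 rises to a double bond, and C4-C1 drops to a single bond. As drawn, from left to right, this step is a Diels-Alder reaction. The saddle point we take up has the reacting atoms in a ring of six atoms, and its shape is endo.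

So we have one saddle point on the board. What do we mean when we call one number its barrier? From which starting point do we count, and how far does the number move when we change the level? We begin with a convention: unless something else is named, an energy here is an electronic energy at ωB97M-V/def2-TZVP on geometries from B3LYP-D3(BJ)/def2-SVP in the gas phase, and a barrier is counted from the separated molecules. For this saddle point the calculation gives a barrier in electronic energy above the separated molecules at ωB97M-V/def2-TZVP//B3LYP-D3(BJ)/def2-SVP in the gas phase that comes to 15.0 kcal/mol.

The two molecules also form a complex at the reactant end of the path, and that complex offers a second place to start counting. From there we have a barrier in electronic energy above the complex of the two partners at ωB97M-V/def2-TZVP//B3LYP-D3(BJ)/def2-SVP in the gas phase that comes to 19.8 kcal/mol. How far apart do the two zeros lie? Counted from the complex of the two partners the barrier in electronic energy at B3LYP-D3(BJ)/def2-SVP in the gas phase is 7.2 kcal/mol higher than counted from the separated molecules. Keep basis-set superposition in mind: with a double-zeta basis, partners that sit close use each other's basis functions, so the complex and the saddle point both come out a few kcal/mol too low relative to the separated molecules.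

Now we leave the structures alone and turn to the method. What does each level make of the same saddle point? Keeping the structures of the saddle point and of the minima on both sides as B3LYP-D3(BJ)/def2-SVP gave them, the barrier in electronic energy above the separated molecules in the gas phase is 7.6 kcal/mol at B3LYP-D3(BJ)/def2-SVP, 7.3 kcal/mol at B3LYP-D3(BJ)/6-31G(d), 5.6 kcal/mol at PBE0-D3(BJ)/def2-SVP, 14.2 kcal/mol at ωB97X-D/6-311+G(d,p) and 15.0 kcal/mol at ωB97M-V/def2-TZVP.

We can also take each level in turn against the one that produced the geometries. We begin with the change of basis set. In electronic energy in the gas phase, the change from B3LYP-D3(BJ)/def2-SVP to B3LYP-D3(BJ)/6-31G(d)//B3LYP-D3(BJ)/def2-SVP moves the barrier, counted from the separated molecules, by 0.3 kcal/mol, which counts as about the same. Next on the board is the change of functional. In electronic energy in the gas phase, the change from B3LYP-D3(BJ)/def2-SVP to PBE0-D3(BJ)/def2-SVP//B3LYP-D3(BJ)/def2-SVP lowers the barrier, counted from the separated molecules, by 2.0 kcal/mol. Our last comparison changes both functional and basis set. In electronic energy in the gas phase, the change from B3LYP-D3(BJ)/def2-SVP to ωB97X-D/6-311+G(d,p)//B3LYP-D3(BJ)/def2-SVP raises the barrier, counted from the separated molecules, by 6.6 kcal/mol.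

Where does the step lead, once both new bonds stand in the product `O=C1C=CC(=O)[C@]2(F)CC=C(C(F)(F)F)C[C@H]12`? The path has a reaction energy of -39.5 kcal/mol in electronic energy between the minima at the two ends of the path at B3LYP-D3(BJ)/def2-SVP in the gas phase. It also has a reaction energy of -43.7 kcal/mol in electronic energy between the minima at the two ends of the path at ωB97M-V/def2-TZVP//B3LYP-D3(BJ)/def2-SVP in the gas phase.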